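`O=c1o[cH:2][cH:3][cH:5][cH:4]1.C1CC1[CH:1]=[CH2:7]`

Student: When the cyclopropyl group on C1 of this cycloaddition is replaced by fluorine, what happens to the barrier and to the transition state?

Tutor: Let us begin with what the drawing shows. The cyclopropyl member runs `O=c1o[cH:2][cH:3][cH:5][cH:4]1.C1CC1[CH:1]=[CH2:7]>>O=C1O[C@@H:2]2[CH:3]=[CH:5][C@H:4]1[C@@H:1](C1CC1)[CH2:7]2`. The partner `O=c1o[cH:2][cH:3][cH:5][cH:4]1` is a ring of six atoms with a carbonyl group and a ring oxygen. In it, C4 stands next to the carbonyl carbon, and C2 stands next to the ring oxygen. The alkene `C1CC1[CH:1]=[CH2:7]` carries the cyclopropyl group on C1, while C7 is a bare methylene end. Two bonds form: C4-C1 and C2-C7. In the fluoro member the alkene is `F[CH:1]=[CH2:7]`. The ring partner is the same. So the change sits directly on C1, an atom that gains a bond.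

A blind forecast could start right here. The forecaster reasoned that the alkene would be the electron-donating partner toward the ring. It thought the bent bonds of a cyclopropyl group would overlap with the double bond and raise its occupied orbital. Fluorine was expected to lower that orbital and leave a poorer donor. The forecaster concluded that the cyclopropyl member should have the lower barrier. The forecaster also guessed a size for the gap.

Here the level is ωB97M-V/def2-TZVP//B3LYP-D3(BJ)/def2-SVP in the gas phase, energies are told in electronic energy and a barrier is measured from the separated molecules, save where something else is named. The blind forecast that the cyclopropyl member would have the lower barrier holds: the barrier in electronic energy above the separated molecules at ωB97M-V/def2-TZVP//B3LYP-D3(BJ)/def2-SVP in the gas phase for the fluoro member, 21.5 kcal/mol, is higher than that for the cyclopropyl member, 20.4 kcal/mol. On the size of that gap, the blind forecast of 2.0 kcal/mol for the gap by which the cyclopropyl member would lie below the other, both barriers taken in electronic energy above the separated molecules at ωB97M-V/def2-TZVP//B3LYP-D3(BJ)/def2-SVP in the gas phase, came out 0.9 kcal/mol too large, which counts as a hit. For the swap of the group on C1, the barrier in electronic energy above the separated molecules at ωB97M-V/def2-TZVP//B3LYP-D3(BJ)/def2-SVP in the gas phase of the fluoro member lies 1.1 kcal/mol above that of the cyclopropyl member.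

Now to the two transition states. The group stands on C1. The bond to ask about now is C4-C1. C4-C1 at the transition state of the cyclopropyl member, 2.36 Å, is longer than that bond at the transition state of the fluoro member, 2.28 Å. Within the cyclopropyl member, C4-C1 at the transition state of the cyclopropyl member, 2.36 Å, is longer than C2-C7, 2.08 Å. Within the fluoro member, C4-C1 at the transition state of the fluoro member, 2.28 Å, is longer than C2-C7, 2.11 Å.

A note on terms: the bond orders are of Wiberg's kind, in the IAO basis, at B3LYP-D3(BJ)/def2-SVP. The two members are about the same in the C2-C7 distance, the share of its change in bond order that C4-C1 has made and the share of its change in bond order that C2-C7 has made, all at the transition state. As to the place of the saddle point on the path, the transition state is early in both members. Where the step ends, the reaction energy in electronic energy between the separate, relaxed molecules of the two sides at ωB97M-V/def2-TZVP//B3LYP-D3(BJ)/def2-SVP in the gas phase for the cyclopropyl member, -30.7 kcal/mol, is higher than that for the fluoro member, -31.8 kcal/mol. There is a second pair of barriers to look at: the barrier in electronic energy above the separated molecules at B3LYP-D3(BJ)/def2-SVP in the gas phase for the cyclopropyl member, 16.4 kcal/mol, is lower than that for the fluoro member, 17.5 kcal/mol.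

Student: Does the C4-C1 distance at the transition state go along with the barrier here?

Tutor: In this pair the lower barrier in electronic energy above the separated molecules at ωB97M-V/def2-TZVP//B3LYP-D3(BJ)/def2-SVP in the gas phase goes with the longer C4-C1 distance at the transition state.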